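The bonds to make in `CC(=O)[C:6](C)=[N+:7]=[N-:8].[CH:2]#[CH:3]>>CC(=O)[C@@:6]1(C)[N:7]=[N:8][CH:3]=[CH:2]1` are C6-C2 and N8-C3.

As drawn, from left to right, this step is a 1,3-dipolar cycloaddition of a diazo compound to an alkyne.

Which molecules meet? On the left stand the diazo compound, with C6 double-bonded to N7 and N7 double-bonded to N8, a formal positive charge on N7 and a formal negative charge on N8, and ethyne, whose carbons C2 and C3 share a triple bond.

What stands on the right? One molecule with no formal charges, holding a ring of five atoms in the order C6, N7, N8, C3, C2.

What happens to the bonds already there? C6-N7 drops to a single bond, and C2-C3 drops to a double bond. No atom leaves its partner.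

What sits at the reacting atoms? C6 carries a methyl group and an acetyl group, and C2 and C3 carry one hydrogen each. In the product, C6 is a stereocentre, drawn as one configuration.

The energies are electronic, in the gas phase; both levels are run on one set of geometries, from B3LYP-D3(BJ)/def2-SVP; a reaction energy is the difference between the separate, relaxed molecules of the two sides.

This step's reaction energy reads -41.2 kcal/mol at B3LYP/def2-SVP and -47.0 kcal/mol at B3LYP-D3(BJ)/def2-SVP, a shift of -5.8 kcal/mol.

Over 479 counted steps of this class, the shift has its median at -7.3 kcal/mol; -9.5 kcal/mol to -5.5 kcal/mol holds eight of ten; among those counted, this step lies inside that span.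

With a further step of this class in hand, its reaction energy at B3LYP/def2-SVP less 7.3 kcal/mol stands for the one at B3LYP-D3(BJ)/def2-SVP, usually to within 2.2 kcal/mol, that span's farthest reach from its median; such a margin covers the move from one level to the other and says nothing of the error left at the second.

For this step the rule yields -41.2 kcal/mol less 7.3 kcal/mol, that is -48.5 kcal/mol; at B3LYP-D3(BJ)/def2-SVP the calculation gives -47.0 kcal/mol, a gap of 1.5 kcal/mol, inside the margin.

How often such an estimate holds was counted on some computed cases of the class; for further cases it may hold less often.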